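What happens to this ring when it gives off carbon dioxide, and how high is the barrier?

Start with the groups on the atoms that react, and keep the reaction as drawn in view: `O=[c:2]1[o:1][c:9](-c2cccc(-c3ccccc3)c2)[n:8][s:7]1>>O=[C:2]=[O:1].c1ccc(-c2cccc([C:9]#[N+:8][S-:7])c2)cc1`. The step drawn here, read from left to right, is a loss of carbon dioxide from a 1,3,4-oxathiazol-2-one to a nitrile sulfide.

C2 is a carbonyl carbon: it carries an oxygen outside the ring, and its two ring neighbours are O1 and S7. C9 carries an aryl group, a benzene ring joined to C9 through one of its carbons, with a phenyl ring at the meta position of that benzene ring. The other two neighbours of C9 are O1 and N8. N8 and S7 carry no substituent. Going round the ring, you meet O1, C2, S7, N8 and C9, so the drawn ring is five-membered. The aryl group stands outside that ring, and none of its bonds changes between the two sides of the reaction.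

Now the changes. Two bonds break: C9-O1 is lost, and S7-C2 breaks as well. With the ring cut in these two places, the molecule comes apart into two fragments, and the nitrogen-sulfur bond stays in place in the second one. In carbon dioxide, `O=[C:2]=[O:1]`, C2-O1 rises to a double bond, so C2 now bears two doubly bonded oxygens. In the nitrile sulfide, `[S-:7][N+:8]#[C:9]c1cccc(-c2ccccc2)c1`, C9 bears the aryl group and a triple bond to N8, N8 bears a formal positive charge, and S7, now a terminal atom, bears a formal negative charge.

Barriers from the reactant at its lowest located minimum, in electronic energy, in the gas phase, on geometries optimised at B3LYP-D3(BJ)/def2-SVP. This step's barrier is 33.6 kcal/mol at B3LYP-D3(BJ)/def2-SVP and 41.2 kcal/mol at ωB97M-V/def2-TZVP: it moves by +7.6 kcal/mol. Eight of ten of the 97 steps of its class computed alike show a move between +6.5 kcal/mol and +8.0 kcal/mol, with a median of +7.5 kcal/mol: this step lies inside that span. For a next step of this class computed alike: add the class's median to the barrier at B3LYP-D3(BJ)/def2-SVP and allow for 1.0 kcal/mol: so near the sum came to the barrier at ωB97M-V/def2-TZVP in eight of ten or more of these steps. On this step itself 33.6 kcal/mol with the median added gives 41.1 kcal/mol, 0.1 kcal/mol from the 41.2 kcal/mol at ωB97M-V/def2-TZVP: within that allowance.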